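`C[c:7]1[cH:12]cc[nH:6]1>>C[C@H:7]1[C-:12]=C[CH+][NH:6]1` is the first reaction of the pair discussed in this section, and `[H]/N=[C:9](N=C)/[C:2]([OH:5])=[CH:1]\O>>[H]/N=[C:9](\N=C)[CH:1](O)/[C-:2]=[O+:5]/[H]` is the second reaction. The two share no molecule, and one is in no sense a variant of the other.

The first reaction starts from `C[c:7]1[cH:12]cc[nH:6]1`. It is a pyrrole: a five-membered ring of four carbon atoms and one nitrogen atom. The nitrogen, N6, bears a hydrogen, and the ring carbon next to it, C7, bears a methyl group. C12 is the other ring neighbour of C7, and it bears H12. C12-H12 breaks and C7-H12 forms, which carries H12 from one ring carbon to the one beside it. In the product `C[C@H:7]1[C-:12]=C[CH+][NH:6]1` C7 holds four single bonds, to the methyl group, to the former H12, to N6 and to C12, and is drawn as a stereocentre. C12 has given up its hydrogen and is drawn with a negative formal charge and a double bond to the next ring carbon. The carbon on the other side of N6 is drawn with a positive formal charge. N6 keeps its hydrogen, the methyl group is untouched, and the ring stays closed. H12, C12 and C7 are the three atoms between which the forming and the breaking bond run; N6 is attached to C7 and stands outside that set of three. Next come the barriers. All barriers here stand at ωB97M-V/def2-TZVP on geometries from B3LYP-D3(BJ)/def2-SVP in the gas phase; each barrier is counted from the minimum at the reactant end of the path. A frequency calculation at B3LYP-D3(BJ)/def2-SVP gives the zero-point and thermal terms; the temperature is 298.15 K. For the first reaction, in kcal/mol: 72.8 in electronic energy, 69.7 with zero-point energy, 69.6 as an enthalpy, 70.1 as a free energy (harmonic, 1 atm), 70.0 as a free energy (low modes after Grimme, 1 M).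

The second reaction starts from `[H]/N=[C:9](N=C)/[C:2]([OH:5])=[CH:1]\O`, an open chain. C1 and C2 are joined by a double bond, and each bears a hydroxyl group; the oxygen on C2 is O5, and C1 bears a hydrogen too. C2 is also bonded to C9. C9 is doubly bonded to a nitrogen that bears a hydrogen, and singly bonded to a second nitrogen that is itself doubly bonded to a methylene end. Here the group that moves is built on carbon. C2-C9 breaks and C9-C1 forms, and C9 takes its two nitrogen groups along. C2-C1 drops to a single bond, and C2-O5 rises to a double bond. In the product `[H]/N=[C:9](\N=C)[CH:1](O)/[C-:2]=[O+:5]/[H]` C1 holds four single bonds, to its hydrogen, to its hydroxyl group, to C2 and to C9. C2 is left with two neighbours, C1 and O5, and is drawn with a negative formal charge; O5 still bears its hydrogen and is drawn with a positive one. Every hydrogen sits on the same atom on both sides of the arrow. C9, C2 and C1 are the three atoms between which the forming and the breaking bond run; O5 is attached to C2 and stands outside that set of three. For the second reaction, in kcal/mol: 70.9 in electronic energy, 69.1 with zero-point energy, 69.0 as an enthalpy, 69.6 as a free energy (harmonic, 1 atm), 69.4 as a free energy (low modes after Grimme, 1 M). A move of the standard state from 1 atm to 1 M changes neither free-energy barrier: one species goes in and one saddle point comes out in each reaction. What is left of the last step once the standard state is set aside, about -0.1 in the first reaction and about -0.1 kcal/mol in the second, is the low modes' treatment after Grimme.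

Read off the drawings, the two reactions have several things in common. In each, one group leaves an atom for that atom's direct neighbour. In each, the atom left behind is a carbon drawn with a negative formal charge, and the atom reached becomes a carbon with four single bonds. In each, a positive formal charge appears elsewhere in the molecule. They also differ in several respects. One molecule is a ring and stays one; the other is an open chain. One holds a single nitrogen and no oxygen; the other holds two nitrogens and two oxygens. The positive charge is drawn on a carbon in the one case and on an oxygen in the other. And the migrating atom is a hydrogen in the one and a carbon with its substituents in the other. With the pyrrole and the open chain side by side, in the first reaction a hydrogen is among the atoms whose bonds form or break, in the second reaction none is; both start from one molecule and end as one.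

For the hydrogen shift in the pyrrole and the carbon shift in the open chain, in electronic energy the first reaction's barrier is the higher by 1.9 kcal/mol; in free energy (low modes after Grimme, 1 M) the two lie within 1.0 kcal/mol of each other: the gap has closed to within that mark. Each shift can be placed among computed reactions of its own kind: -3.1 kcal/mol is the first reaction's zero-point step; the 830 reactions from one molecule, where a hydrogen goes from carbon to carbon, have a median of -3.7, with the first tenth at -5.2 and the last at -2.7 kcal/mol: it lies between the two tenths. For the migration of the carbon group, the second reaction's zero-point step, -1.8 kcal/mol, lies between the first and the last tenth of the 665 reactions from one molecule with no hydrogen among the atoms whose bonds form or break, whose changing bonds close a ring of three: median -1.8, first and last tenth -2.6 and -1.0 kcal/mol. With the pyrrole and the open chain side by side again, zero-point energy shifts the first reaction's barrier by -3.1 and the second reaction's by -1.8 kcal/mol; 1.3 kcal/mol lies between the two steps, and the lower one is the first reaction's. With C12-H12 the bond that breaks and C7-H12 the bond that forms, above 2,500 cm-1 the first reaction has seven modes in the reactant and six at the saddle point, the second six and six; in both the first count equals the number of bonds to hydrogen atoms. In the frequencies computed for the two shifts, of the two zero-point steps the modes above 2,500 cm-1 give -4.7 in the first reaction and +0.9 kcal/mol in the second reaction, 5.6 kcal/mol apart, the lower in the first reaction; all other modes together give +1.6 and -2.7 kcal/mol. For a hydrogen shift set beside a carbon shift, the zero-point step is the lower where a hydrogen is among the atoms whose bonds form or break, as in 79 of 100 pairs of this kind. The modes above 2,500 cm-1 are the stretches of the bonds to hydrogen; a hydrogen whose bond changes has no such stretch at the saddle point, and its zero-point energy comes off the barrier.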